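`O=[C:3]1[CH2:4][C@H:8](c2ccncc2)[O:9]1>>O=[C:3]=[O:9].c1cc([CH:8]=[CH2:4])ccn1` and `O=C[C@H:8]1[CH2:4][C:3](=O)[O:9]1>>O=C[CH:8]=[CH2:4].O=[C:3]=[O:9]`.

The two reactions shown share their class: either one, taken from left to right as drawn, is a loss of carbon dioxide from a beta-lactone ([2+2] cycloreversion to an alkene).

The one change between the two structures is the group on C8: a 4-pyridyl ring in the 4-pyridyl member, a formyl group in the formyl member. The left-hand side of each reaction is one molecule, a beta-lactone whose ring has four members. The right-hand side is two separate molecules: carbon dioxide and an alkene, which bears the 4-pyridyl ring in the 4-pyridyl member and the formyl group in the formyl member. In both reactions C4-C3 and C8-O9 break, so the ring is gone on the right-hand side. C4-C8 rises to a double bond, the alkene's, with C4 as its methylene end. O9-C3 rises to a double bond, which gives C3 its two double bonds to oxygen in carbon dioxide. The changed group sits directly on C8, one of the atoms whose bonds change, on both sides. On the left-hand side C8 holds it beside O9 and C4; on the right-hand side C8 holds it at the substituted end of the double bond to C4. The atom bonded to C8 is the ring carbon opposite the nitrogen in the 4-pyridyl member and the carbonyl carbon in the formyl member.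

Reactants and products keep their gas-phase structures, and the solvent model is applied to these in a single-point calculation; one definition serves both members: right-hand side less left-hand side, taken between the separate, relaxed molecules of the two sides; lower means further towards the negative; at 1.0 kcal/mol or less apart, two reaction energies are too close to call; the level B3LYP-D3(BJ)/def2-SVP and electronic energy are common to the four reaction energies.

The reaction energies in the gas phase are -11.8 kcal/mol (the 4-pyridyl member) and -15.3 kcal/mol (the formyl member); the formyl member's reaction energy is the lower of the two, by 3.5 kcal/mol.

For the reaction energy in a conductor-like polarizable continuum model of acetonitrile the calculation returns -9.1 kcal/mol for the 4-pyridyl member and -13.0 kcal/mol for the formyl member; the formyl member's reaction energy is the lower of the two, by 3.9 kcal/mol.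

The difference, the formyl member's reaction energy less the 4-pyridyl member's, is what a formal exchange would cost or give: the formyl member's reaction forwards together with the 4-pyridyl member's backwards.

On going from the gas phase to the conductor-like model of acetonitrile the reaction energy of the 4-pyridyl member shifts by +2.7 kcal/mol, the one of the formyl member by +2.3 kcal/mol; the difference was -3.5 kcal/mol and becomes -3.9 kcal/mol: a change of 0.4 kcal/mol.

For 196 pairs from 106 reactions of the class, one reaction energy shifts by 2.7 kcal/mol and a pair's difference by 0.6 kcal/mol (median sizes); in eight pairs out of ten the difference changes by 1.0 kcal/mol at most; ranking is possible in the gas phase for 140 pairs: in the conductor-like model of acetonitrile the ranking comes out the same in 120, opposite in none, too close to call in 20; this pair was itself counted.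

If a further pair from the class is to be judged, no correction is applied: the difference in the gas phase is taken over in the conductor-like model of acetonitrile, and eight times out of ten that misses by 1.0 kcal/mol or less; the lower member stays the lower in 120 of 140 pairs that can be ranked; the 0.6 kcal/mol of a difference compares with 2.7 kcal/mol for a reaction energy on its own: at least double; what is measured is the change of medium, not the error of the continuum model.

This pair: a change of 0.4 kcal/mol in the difference, within the 1.0 kcal/mol that covers eight pairs in ten; in the gas phase as in the conductor-like model of acetonitrile, the lower reaction energy belongs to the formyl member.

How often such an estimate holds was counted on some computed cases of the class; for further cases it may hold less often.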